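In `CCC/[C:6](C)=[S+:2]/[O-:1].C[C:3]#[C:7]C(F)F>>CCC[C@@:6]1(C)[S:2][O:1][C:7](C(F)F)=[C:3]1C`, C6 carries a methyl group and a propyl chain and is doubly bonded to S2, which in turn bears O1; the formal positive charge stands on S2 and the formal negative charge on O1. In the alkyne, C3 of the triple bond carries a methyl group and C7 carries a difluoromethyl group. The drawn product joins C6 to C3 and O1 to C7, with S2 still bonded to both C6 and O1, and it bears no formal charges. The step drawn here, read from left to right, is a 1,3-dipolar cycloaddition of a sulfine (a thiocarbonyl oxide) to an alkyne. C6-C3 and O1-C7 are the two new bonds, C6-S2 drops to a single bond, and C3-C7 is a triple bond on the left and a double bond on the right. At the saddle point the reacting atoms form a ring of five atoms.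

The saddle point and the minima on both sides were optimised at B3LYP-D3(BJ)/def2-SVP in the gas phase, and each further level is a single point on those structures. How high is the barrier to this ring closure? How far does that number differ from level to level on the same structures? Unless something else is named, an energy here is an electronic energy at B3LYP-D3(BJ)/def2-SVP in the gas phase, and a barrier is counted from the complex of the two partners.

Two of the single-point levels share a basis set and come first in the series. Going from B3LYP-D3(BJ)/def2-SVP to B3LYP-D3(BJ)/6-31G(d)//B3LYP-D3(BJ)/def2-SVP, in electronic energy in the gas phase, moves the barrier, counted from the complex of the two partners, by 0.7 kcal/mol, which counts as about the same. For the second of them, going from B3LYP-D3(BJ)/def2-SVP to M06-2X/6-31G(d)//B3LYP-D3(BJ)/def2-SVP, in electronic energy in the gas phase, moves the barrier, counted from the complex of the two partners, by 0.4 kcal/mol, which counts as about the same. A third level retains the basis set of the optimisation: going from B3LYP-D3(BJ)/def2-SVP to ωB97X-D/def2-SVP//B3LYP-D3(BJ)/def2-SVP, in electronic energy in the gas phase, raises the barrier, counted from the complex of the two partners, by 3.5 kcal/mol. The remaining two levels share a basis set of their own. Going from B3LYP-D3(BJ)/def2-SVP to PBE0-D3(BJ)/def2-TZVP//B3LYP-D3(BJ)/def2-SVP, in electronic energy in the gas phase, raises the barrier, counted from the complex of the two partners, by 3.2 kcal/mol. At the end of the series, going from B3LYP-D3(BJ)/def2-SVP to ωB97M-V/def2-TZVP//B3LYP-D3(BJ)/def2-SVP, in electronic energy in the gas phase, raises the barrier, counted from the complex of the two partners, by 5.6 kcal/mol.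

The barriers themselves begin with the level of the optimisation, which has a barrier in electronic energy above the complex of the two partners at B3LYP-D3(BJ)/def2-SVP in the gas phase that comes to 23.2 kcal/mol. The first single point yields a barrier in electronic energy above the complex of the two partners at B3LYP-D3(BJ)/6-31G(d)//B3LYP-D3(BJ)/def2-SVP in the gas phase that comes to 22.5 kcal/mol. The second carries a barrier in electronic energy above the complex of the two partners at M06-2X/6-31G(d)//B3LYP-D3(BJ)/def2-SVP in the gas phase that comes to 23.6 kcal/mol. The third has a barrier in electronic energy above the complex of the two partners at ωB97X-D/def2-SVP//B3LYP-D3(BJ)/def2-SVP in the gas phase that comes to 26.7 kcal/mol. The fourth yields a barrier in electronic energy above the complex of the two partners at PBE0-D3(BJ)/def2-TZVP//B3LYP-D3(BJ)/def2-SVP in the gas phase that comes to 26.4 kcal/mol. The fifth carries a barrier in electronic energy above the complex of the two partners at ωB97M-V/def2-TZVP//B3LYP-D3(BJ)/def2-SVP in the gas phase that comes to 28.8 kcal/mol.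

What does the whole step release at each level? The level of the optimisation has a reaction energy of -49.9 kcal/mol in electronic energy between the minima at the two ends of the path at B3LYP-D3(BJ)/def2-SVP in the gas phase. The first single point yields a reaction energy of -48.8 kcal/mol in electronic energy between the minima at the two ends of the path at B3LYP-D3(BJ)/6-31G(d)//B3LYP-D3(BJ)/def2-SVP in the gas phase. The second carries a reaction energy of -56.4 kcal/mol in electronic energy between the minima at the two ends of the path at M06-2X/6-31G(d)//B3LYP-D3(BJ)/def2-SVP in the gas phase. The third has a reaction energy of -56.1 kcal/mol in electronic energy between the minima at the two ends of the path at ωB97X-D/def2-SVP//B3LYP-D3(BJ)/def2-SVP in the gas phase. The fourth yields a reaction energy of -42.9 kcal/mol in electronic energy between the minima at the two ends of the path at PBE0-D3(BJ)/def2-TZVP//B3LYP-D3(BJ)/def2-SVP in the gas phase. The fifth carries a reaction energy of -42.9 kcal/mol in electronic energy between the minima at the two ends of the path at ωB97M-V/def2-TZVP//B3LYP-D3(BJ)/def2-SVP in the gas phase.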